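`C[CH:8]=O.C/[C:5](N)=[C:2](\C)N`

Two bonds have to be made and one has to be given up. C5-C8 forms between the acyl carbon of the aldehyde and one alkene carbon, C2-H8 forms at the other alkene carbon, and C8-H8 breaks. The partners are `C[CH:8]=O` and `C/[C:5](N)=[C:2](\C)N`, and the adduct is `C[C:8](=O)[C@@:5](C)(N)[C@@H:2](C)N`. Read from the drawn structures, the aldehyde hands both its acyl group and its hydrogen across the carbon-carbon double bond of the diamine, and C2-C5 drops to a single bond. At the saddle point the reacting atoms H8, C2, C5 and C8 form a ring of four atoms.

A barrier quoted for such a step is always a barrier at some level of theory. What remains open is how the number for this one saddle point differs among the levels applied to it. How large is the contribution of the dispersion term? What does a change of level do to the barrier when the structures are kept? A convention is needed before any energy is quoted: the level is B3LYP-D3(BJ)/def2-SVP in the gas phase and the energies are given in electronic energy, unless something else is named; a barrier is counted from the separated molecules.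

The dispersion term is taken by itself to begin with: at B3LYP-D3(BJ)/def2-SVP, in electronic energy, the D3(BJ) dispersion term lowers the barrier, counted from the separated molecules, by 7.5 kcal/mol. The other level enters as a single-point evaluation, and set against B3LYP-D3(BJ)/def2-SVP, ωB97M-V/def2-TZVP//B3LYP-D3(BJ)/def2-SVP raises the barrier, counted from the separated molecules, by 4.7 kcal/mol, both in electronic energy in the gas phase. These statements concern this saddle point and these levels alone, and they rank none of them. With the shifts in hand, the barriers themselves can be set side by side: keeping the structures of the saddle point and of the minima on both sides as B3LYP-D3(BJ)/def2-SVP gave them, the barrier in electronic energy above the separated molecules in the gas phase is 28.5 kcal/mol at B3LYP-D3(BJ)/def2-SVP, 36.0 kcal/mol at B3LYP/def2-SVP and 33.2 kcal/mol at ωB97M-V/def2-TZVP.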